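The heterodiene `N/[CH:4]=[N:8]/[CH:7]=[O:9]` is a chain of four reacting atoms. C4 carries an amino group and a hydrogen and is drawn with a double bond to N8. N8 is joined by a single bond to C7, and C7 carries a hydrogen and the carbonyl oxygen O9. The second partner is dihydrogen, `[H][H]`, with the atoms Ha and Hb. In the product `N[CH2:4]/[N:8]=[CH:7]\[OH:9]` the carbon end of the chain has taken up Ha and the oxygen end has taken up Hb. Two bonds form, C4-Ha and O9-Hb, and one breaks, Hb-Ha. Within the chain, C4-N8 drops to a single bond, C7-N8 rises to a double bond, and C7-O9 drops to a single bond. The reacting atoms C4, N8, C7, O9, Hb and Ha make up a ring of six atoms at the transition state.

From the structures one would expect both hydrogens to be handed over in a single event through this ring. The forecaster reasoned that a six-membered array should suit a metal-free addition of dihydrogen, so that no intermediate would be needed. It reasoned that the amino group would push electron density into the chain and that O9 would draw it out. The forecaster pictured Ha moving like a hydride toward C4 and Hb moving like a proton toward O9. It expected the bond at carbon to develop before the bond at oxygen. The forecaster thought that the strong and nonpolar bond of dihydrogen would keep the addition costly, and that the polarised chain and the ring would ease the cost but would leave it in place. The transition state was expected to lie midway between the complex and the product.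

Two conventions come before the numbers: what follows is electronic energy at B3LYP-D3(BJ)/def2-SVP in the gas phase wherever nothing else is named, with each barrier counted from the complex of the two partners, and the bond orders are of Wiberg's kind, in the IAO basis. The place to look at on the way from the complex is the top of the profile, where all three bonds to hydrogen are in change: at 59% of the stretch of the path in which the bonds change the electronic energy at B3LYP-D3(BJ)/def2-SVP in the gas phase is 29.2 kcal/mol above the complex of the two partners, with C4-Ha at 1.65 Å (bond order 0.34), O9-Hb at 1.28 Å (0.39), Hb-Ha at 0.97 Å (0.46). Where does the saddle point lie? In the calculation, the transition state lies at 59% of the stretch of the path in which the bonds change. The climb comes out as a barrier of 29.2 kcal/mol in electronic energy above the complex of the two partners at B3LYP-D3(BJ)/def2-SVP in the gas phase. A single-point energy on the same geometry yields a barrier of 32.8 kcal/mol in electronic energy above the complex of the two partners at ωB97M-V/def2-TZVP//B3LYP-D3(BJ)/def2-SVP in the gas phase. On the height, the blind forecast of 42.0 kcal/mol for the barrier in electronic energy above the complex of the two partners at B3LYP-D3(BJ)/def2-SVP in the gas phase was 12.8 kcal/mol too high. The blind forecast that the transition state would be central holds: judged by how far the bond changes have come, the transition state is central.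

What remains to be seen is where the two hydrogens stand near the product end of the path. There, at 97% of the stretch of the path in which the bonds change the electronic energy at B3LYP-D3(BJ)/def2-SVP in the gas phase is 5.0 kcal/mol above the complex of the two partners, with C4-Ha at 1.16 Å (bond order 0.86), O9-Hb at 0.98 Å (0.79), Hb-Ha at 1.45 Å (0.04). Regarding the course of the profile between the two ends, the blind forecast that the path would run in one stage holds: the path runs in one stage. As to the sequence of the two new bonds, the forecast that C4-Ha would change before O9-Hb along the path has the numbers leaning against it: at the transition state they put O9-Hb ahead, though not by enough on every measure for a firm call.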